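The reactant end of the path has every bond as drawn on the left of `[cH:11]1[cH:4][n:2][n:3][cH:7][n:8]1.c1ccc(C[CH:1]=[CH2:6])cc1>>c1ccc(C[C@@H:1]2[C@H:7]3[N:3]=[N:2][C@H:4]([CH:11]=[N:8]3)[CH2:6]2)cc1`. The step drawn here, read from left to right, is a Diels-Alder reaction of an azine with an alkene or allene. The azine is a ring of six atoms, three of them nitrogen, and none of these nitrogens carries a hydrogen. Its atoms run C11, C4, N2, N3, C7, N8 and back to C11, which places two ring atoms on either side between C4 and C7: N2 and N3 on one side, C11 and N8 on the other. C7 stands between two nitrogens, N3 and N8, whereas C4 has N2 on one side and C11 on the other. The alkene has C1 and C6 as its two carbons: C1 bears the benzyl group, and C6 is a methylene end. Two bonds form, C4-C6 and C7-C1. Each of these ring carbons thus takes one alkene carbon, C6 going to C4 and C1 going to C7. On the right of the reaction C4 and C7 are the bridgeheads of a bicycle with three bridges: N2 and N3, C11 and N8, C6 and C1. N2-N3 and C11-N8 are double bonds in that product, C6-C1 is a single bond, and so are C4-N2, N3-C7, C7-N8 and C11-C4. C1, C4 and C7 are stereocentres as drawn.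

In what follows, energies are given in electronic energy at B3LYP-D3(BJ)/def2-SVP in the gas phase and a barrier is counted from the complex of the two partners, unless something else is named. Bond orders are Wiberg bond orders in the IAO basis. The atoms to watch along the path are C4 with C6 and C7 with C1. 4% into the stretch of the path in which the bonds change, the electronic energy at B3LYP-D3(BJ)/def2-SVP in the gas phase stands at 9.2 kcal/mol above the complex of the two partners; C4-C6 is 2.63 Å long (bond order 0.06), C7-C1 is 2.66 Å long (0.05). Where does the transition state lie? The transition state lies at 53% of the stretch of the path in which the bonds change. What kind of transition state is it, read from the bonds? Judged by how far the bond changes have come at the transition state, 42% on average (under 40% early, over 60% late), the transition state is central; the per cent of the stretch says where it lies on the way, which is another measure. How high is that saddle point? The calculation gives a barrier of 21.7 kcal/mol above the complex of the two partners, in electronic energy at B3LYP-D3(BJ)/def2-SVP in the gas phase. The same saddle point carries a barrier of 24.2 kcal/mol above the complex of the two partners, in electronic energy at ωB97M-V/def2-TZVP//B3LYP-D3(BJ)/def2-SVP in the gas phase. Along the path the bonds change in one stage. Beyond the saddle point, C4-C6 and C7-C1 are the bonds to read again. 74% into the stretch of the path in which the bonds change, the electronic energy at B3LYP-D3(BJ)/def2-SVP in the gas phase stands at 14.5 kcal/mol above the complex of the two partners; C4-C6 is 1.88 Å long (bond order 0.71), C7-C1 is 1.97 Å long (0.64). The path goes on beyond the point at 74% of that stretch: the energy there is still 25.1 kcal/mol above the minimum at the product end of the path. The step has a reaction energy of -10.6 kcal/mol between the minima at the two ends of the path, in electronic energy at B3LYP-D3(BJ)/def2-SVP in the gas phase.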